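`[NH:6]=[NH+:8][NH-:7].CO[C:2]#[CH:3]`

Five atoms form the ring in which the bonds change: N6, N8 and N7 of the three-nitrogen chain, and C2 and C3 of the triple bond. In `[NH:6]=[NH+:8][NH-:7]` the chain runs from N6 through N8 to N7. N6 is joined to N8 by a double bond, N8 carries the formal positive charge and N7 the formal negative charge. In `[CH:3]#[C:2]OC` C2 bears the methoxy group and C3 its hydrogen. The two molecules meet end to end: N6 is to bond to C3, and N7 to C2. In the labelled form the whole change is `[NH:6]=[NH+:8][NH-:7].CO[C:2]#[CH:3]>>CO[C:2]1=[CH:3][NH:6][NH:8][NH:7]1`.

Two bonds form, N6-C3 and N7-C2, and they close the ring of `CO[C:2]1=[CH:3][NH:6][NH:8][NH:7]1`. The methoxy group stays on C2 there, and the formal charges are gone from the drawing. N6-N8 drops to a single bond. C3-C2 is drawn triple in the reactant and double in the product. N8-N7 is drawn as a single line on both sides.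

The structures leave several matters open. How many stages does the path have? Where on it does the transition state lie, and how high is it? Do N6-C3 and N7-C2 change together or one after the other?

Two conventions apply from here on: energies are given in electronic energy at B3LYP-D3(BJ)/def2-SVP in the gas phase, unless something else is named, and a barrier is counted from the complex of the two partners. In the same way, bond orders are Wiberg bond orders in the IAO basis.

The path comes first, taken from the reactant end. In the calculation, the path has a single stage. The next matter is the position of the saddle point along it, and the computed answer is that the transition state comes at 44% of the stretch of the path in which the bonds change. On the measure of the bonds themselves, judged by how far the bond changes have come, the transition state is early.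

The atoms to look at there are the two pairs that are to be joined, N6 with C3 and N7 with C2. At this point of the computed path, 44% into the stretch of the path in which the bonds change, the electronic energy at B3LYP-D3(BJ)/def2-SVP in the gas phase stands at 18.6 kcal/mol above the complex of the two partners; N6-C3 is 2.36 Å long (bond order 0.29), N7-C2 is 1.99 Å long (0.39). The height of the pass deserves a statement of its own, and the step carries an 18.6 kcal/mol barrier in electronic energy above the complex of the two partners at B3LYP-D3(BJ)/def2-SVP in the gas phase. Beside it stands a 20.2 kcal/mol barrier in electronic energy above the complex of the two partners at ωB97M-V/def2-TZVP//B3LYP-D3(BJ)/def2-SVP in the gas phase.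

Beyond the saddle point, the question of the two new bonds can be put position by position. At what point of the stretch is each of them half changed? For the bond at C3, N6-C3 is half changed at 58% of the stretch of the path in which the bonds change. For the bond at C2, N7-C2 is half changed at 52% of that stretch.

The remaining place to look is the product end of the stretch, with the same two distances and bond orders in view, now in the ring as drawn for the product. There, 98% into the stretch of the path in which the bonds change, the electronic energy at B3LYP-D3(BJ)/def2-SVP in the gas phase stands at 30.0 kcal/mol below the complex of the two partners; N6-C3 is 1.70 Å long (bond order 0.92), N7-C2 is 1.43 Å long (1.05).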